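`C[SiH2:8][CH2:1]/[CH:2]=[CH:4]/C1OCCO1>>C[SiH2:8][C@H:4](C1OCCO1)[CH:2]=[CH2:1]`

`C[SiH2:8][CH2:1]/[CH:2]=[CH:4]/c1ccc(F)cc1>>C[SiH2:8][C@H:4](c1ccc(F)cc1)[CH:2]=[CH2:1]`

Each of the two reactions drawn here, read from left to right, is a 1,3-silyl shift of an allylsilane.

The single change between the two structures is the group on C4. In the 1,3-dioxolan-2-yl member this group is a saturated five-membered ring with two oxygen atoms, attached through the ring carbon that stands between them. In the 4-fluorophenyl member it is a benzene ring that bears fluorine on the ring carbon opposite the point of attachment. The rest of each reactant is the same allylsilane frame: Si8 carries one methyl group and two hydrogens and is bonded to the methylene carbon C1, C1 is bonded to C2, and C2 is joined to C4 by a trans double bond. In both reactions the Si8-C4 bond forms and the Si8-C1 bond breaks, while C2-C4 drops to a single bond and C1-C2 rises to a double bond. The varied group therefore stands directly on an atom that gains a bond. In each product, C4 carries the methylsilyl group, one hydrogen, the varied group and a vinyl group made up of C2 and the terminal methylene carbon C1. C4 is drawn as a stereocentre with one configuration. Each product is an isomer of its reactant.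

All barriers here are electronic energies in the gas phase; the zero of both barriers is the reactant at its lowest located minimum; gaps of 1.0 kcal/mol or less are left uncalled; the geometries come from B3LYP-D3(BJ)/def2-SVP for both levels.

For the 1,3-dioxolan-2-yl member the barrier at B3LYP-D3(BJ)/def2-SVP is 51.2 kcal/mol, for the 4-fluorophenyl member it is 47.9 kcal/mol: the 4-fluorophenyl member has the lower barrier, by 3.3 kcal/mol.

At ωB97M-V/def2-TZVP, the 1,3-dioxolan-2-yl member has a barrier of 49.1 kcal/mol and the 4-fluorophenyl member one of 47.1 kcal/mol; the 4-fluorophenyl member's is the lower by 2.0 kcal/mol.

With the change of level the 1,3-dioxolan-2-yl member's barrier moves by -2.1 kcal/mol and the 4-fluorophenyl member's by -0.8 kcal/mol; with its sign, as the 4-fluorophenyl member's barrier less the 1,3-dioxolan-2-yl member's, the gap reads -3.3 kcal/mol and then -2.0 kcal/mol: a move of 1.3 kcal/mol.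

Across 245 counted pairs of 186 reactions in this class, a single barrier moves by a median of 0.8 kcal/mol, the gap of a pair by a median of 0.5 kcal/mol, signs left aside; eight of ten gaps stay within 1.5 kcal/mol; the order that is called at B3LYP-D3(BJ)/def2-SVP, in 158 pairs, stands at ωB97M-V/def2-TZVP in 135, is turned round in none and is too close to call in 23; this pair is one of those counted.

Turning to a further pair of the class, carry the gap over from B3LYP-D3(BJ)/def2-SVP to ωB97M-V/def2-TZVP unchanged and allow 1.5 kcal/mol, which covers eight cases of ten; a barrier by itself moves by 0.8 kcal/mol in the median, more than a gap (0.5 kcal/mol) but less than twice as far; these numbers are on the change of level alone, not on how true either level is.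

For this pair the gap's move is 1.3 kcal/mol: within the 1.5 kcal/mol that covers eight cases of ten; the pair's order holds: the 4-fluorophenyl member has the lower barrier at B3LYP-D3(BJ)/def2-SVP and at ωB97M-V/def2-TZVP.

How often such an estimate holds was counted on some computed cases of the class; for further cases it may hold less often.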